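Student: Can you walk me through this step, `COc1cccc(C(=O)/C=C/N2CCCC2)[c:9]1[O-:2].[CH3:7][Br:8]>>c1(OC)[c:9](c(ccc1)C(/C=C/N1CCCC1)=O)[O:2][CH3:7].[Br-:8]`, and tell me how high its barrier is?

Tutor: Gladly. O2-C7 has to form and C7-Br8 has to break; those are the two bonds that the drawing changes. The step is a substitution of halide by an aryloxide. Now look at what sits on the reacting atoms. O2 carries the formal negative charge and is bonded to C9, a carbon of the benzene ring. The two ring carbons beside C9 hold a methoxy group on one side and, on the other, a carbonyl group whose chain runs through a carbon-carbon double bond to the nitrogen of a five-membered ring. C7 carries three hydrogens and Br8. In the products, O2 is bonded to both C9 and C7, and Br8 stands alone as bromide. Call the anion the substrate and the other reactant the bromomethane.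

That leaves several open questions. How long are the two reacting bonds at the saddle point? For reference, the calculation gives C7-Br8 measuring 1.96 Å in the path's first minimum. Beside that stand 2.02 Å for O2-C7 and 2.37 Å for C7-Br8 in the transition structure, and then O2-C7 measuring 1.44 Å in the path's last minimum.

How far has each bond changed at the transition state? For this question, GFN2-xTB supplied the Wiberg bond orders and the charges. The computed structure shows O2-C7 with a bond order of 0.33 at the saddle point and C7-Br8 with a bond order of 0.55. What about the bond that joins O2 to the ring? Here we find C9-O2 with a bond order of 1.31.

Which partner gives electrons, and which receives them? The substrate has given up charge at the saddle point, and the bromomethane has taken up charge at the saddle point.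

Finally, how high is the climb? For this last question, barriers start from the two partners' complex, in gas-phase electronic energy, except where stated. A neural network potential named OrbMol v2 produced the structures and energies. The calculation gives the step a 13.8 kcal/mol barrier. A single starting conformer lies behind the barrier. The potential stands in for ωB97M-V in def2-TZVPD.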